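What happens in this step, and how high is its barrier: `[C@@H]1([C@H](c2ccc(cc2)C(C)(C)C)C2=C(C)C(=O)C[C@H]2[C@@H](C)CC1)[C:1](=[CH2:7])C(=O)O.C1[CH:9]CCCC1>>c1c(ccc(c1)[C@@H]1C2=C(C(C[C@H]2[C@H](CC[C@H]1[C:1](C(O)=O)[CH2:7][CH:9]1CCCCC1)C)=O)C)C(C)(C)C`?

One bond has to form: C7-C9, between the radical carbon C9 of the cyclohexyl radical and the methylene carbon C7 of the substrate. No bond breaks as drawn. C7-C1, a double bond in the substrate, falls to a single bond in the product, and the unpaired electron is drawn on C1 there. In kind, the step is an attack of a carbon radical on the unsubstituted end of an alkene that bears a carbonyl group.

Now look at the neighbours of the reacting atoms. C7 carries two hydrogens. C1 carries no hydrogen; it bears the carboxylic acid group and a ring carbon, and next to that ring carbon stands the carbon with the tert-butyl-substituted aryl ring. C9 carries one hydrogen and belongs to the cyclohexane ring.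

So there are three things to ask. How close are C7 and C9 at the saddle point? How much has C7-C1 stretched there? And what does the step cost and give back?

The double bond of the substrate has C7-C1 of length 1.33 Å at the reactant end of the path. The saddle point shows C7-C9 of length 2.34 Å at the saddle point and a C7-C1 distance of 1.36 Å at the saddle point. In the product, the two bonds show a C7-C1 separation of 1.49 Å in the path's last minimum and a C7-C9 distance of 1.54 Å in the path's last minimum.

Next come the energies, and barriers count from the partners' complex, in gas-phase electronic energy. A neural network potential named OrbMol v2 provided geometries and energies. How high is the climb to that saddle point? The calculation gives a barrier that comes to 4.2 kcal/mol. The step as a whole has a reaction energy that comes to -30.5 kcal/mol from start to end of the path. Only one starting arrangement and conformer of the partners was followed. The potential was built to copy ωB97M-V in def2-TZVPD.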